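Bonds to make and break in `C[CH2:8][OH:3].Fc1c(F)c(F)c([C:1](C(F)F)=[O:2])c(F)c1F>>C[CH:8]=[O:3].Fc1c(F)c(F)c([C@H:1](C(F)F)[OH:2])c(F)c1F`: H8-C1 and H3-O2 form, H8-C8 and O3-H3 break. As drawn, from left to right, this step is an uncatalysed transfer of two hydrogens from an alcohol to a carbonyl group.

Note to self, going through the molecules one at a time. The alcohol is ethanol, `C[CH2:8][OH:3]`. Its C8 carries a methyl group, O3, H8 and one further hydrogen, and O3 carries H3. The other partner is the ketone `[O:2]=[C:1](c1c(F)c(F)c(F)c(F)c1F)C(F)F`, with C1 doubly bonded to O2. Besides O2, C1 has two carbon neighbours. One is a difluoromethyl carbon, bearing two fluorines and one hydrogen. The other belongs to a six-membered benzene ring with five fluorines, one on each ring carbon except the carbon joined to C1.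

On the ethanol side, C8-O3 rises to a double bond, and the product is acetaldehyde, `C[CH:8]=[O:3]`. On the ketone side, C1-O2 drops to a single bond, and the product is the alcohol `[OH:2][C@H:1](c1c(F)c(F)c(F)c(F)c1F)C(F)F`. Counting neighbours helps me here: C8 has four in ethanol and three in acetaldehyde, while C1 has three in the ketone and four in the product alcohol. O3 has two neighbours in ethanol and one in acetaldehyde, and O2 has one in the ketone and two in the product alcohol. The four groups on C1 in the product alcohol are all different, and the drawing gives that centre one defined configuration.

The level is B3LYP-D3(BJ)/def2-SVP throughout, and the kind of energy is electronic; nothing was optimised in a solvent model: the gas-phase geometries are kept, and the energy in such a model is computed on them as they are; barriers are heights above the separated molecules. The barrier of this step is 15.2 kcal/mol in the gas phase, 16.7 kcal/mol in a conductor-like polarizable continuum model of toluene, and the shift is +1.5 kcal/mol. In the class as counted, 249 steps, this change of medium moves the barrier by +1.4 kcal/mol in the median; +1.0 kcal/mol to +1.7 kcal/mol covers eight of ten steps; this step is one of the counted; it lies within that span. With a further step of the class in view, to get the barrier in the conductor-like model of toluene, add 1.4 kcal/mol to the one in the gas phase; the margin that goes with the estimate is 0.4 kcal/mol, the span's greatest distance from the median; what the margin covers is the shift's spread among the counted steps, not a model's error. Worked through for this step, 15.2 kcal/mol plus 1.4 kcal/mol equals 16.6 kcal/mol, beside 16.7 kcal/mol computed in the conductor-like model of toluene, so that 0.1 kcal/mol lies between the two, inside the margin; had nothing been added, 1.5 kcal/mol would lie between the two. This step's gas-phase barrier is better taken from ωB97M-V/def2-TZVP, which on the same geometries gives 24.2 kcal/mol.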